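Look first at what the drawing puts on each reacting atom: `C=CC[N+:7](=[CH2:8])[O-:5].O=C1OC[CH:1]=[CH:4]1>>C=CC[N:7]1[CH2:8][C@H:1]2COC(=O)[C@H:4]2[O:5]1`. In the left partner N7 carries an allyl group and the formal positive charge, O5 carries the formal negative charge, and C8 is a plain methylene end double-bonded to N7. In the right partner the double bond C1-C4 sits in a ring of five atoms: C4 is joined to the ring carbonyl carbon, while C1 is joined to the ring methylene, which leads on to the ring oxygen. Matching the labels across the arrow, C8-C1 forms and O5-C4 forms, C8-N7 drops to a single bond, and C1-C4 drops to a single bond. N7, O5, C4, C1 and C8 then make up a new ring of five atoms.

The step drawn here, read from left to right, is a 1,3-dipolar cycloaddition of a nitrone to an alkene.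

How hard should that be? The forecaster judged addition to an activated alkene to be easy in itself. It reasoned that a ring alkene should react more slowly than an open terminal one because both of its carbons carry substituents that must pyramidalise. It assumed that the ring would be unable to adjust. For the overall energy the forecaster reasoned that two pi bonds would be traded for two sigma bonds that include a new carbon-carbon bond. It judged that the fused bicycle would carry only moderate ring tension and that the step would be strongly downhill.

Now to the calculation, where the energies need a common footing: unless the sentence names something else, read every energy as electronic energy at ωB97M-V/def2-TZVP on geometries from B3LYP-D3(BJ)/def2-SVP in the gas phase and every barrier as measured from the separated molecules. The step faces a barrier that comes to 12.1 kcal/mol in electronic energy above the separated molecules at ωB97M-V/def2-TZVP//B3LYP-D3(BJ)/def2-SVP in the gas phase. On the height of this saddle point: the blind forecast of 15.0 kcal/mol for the barrier in electronic energy above the separated molecules at ωB97M-V/def2-TZVP//B3LYP-D3(BJ)/def2-SVP in the gas phase turned out 2.9 kcal/mol too high.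

That figure belongs to motionless structures, and the next terms build on it. Zero-point energy is the vibrational energy that a molecule keeps even at absolute zero. With that term counted, the step faces a barrier that comes to 13.8 kcal/mol in electronic energy with zero-point energy above the separated molecules at ωB97M-V/def2-TZVP//B3LYP-D3(BJ)/def2-SVP in the gas phase. Enthalpy gives a barrier that comes to 13.2 kcal/mol in enthalpy above the separated molecules at ωB97M-V/def2-TZVP//B3LYP-D3(BJ)/def2-SVP in the gas phase. Free energy is the next stop, with a barrier that comes to 27.0 kcal/mol in free energy (harmonic, 1 atm) above the separated molecules at ωB97M-V/def2-TZVP//B3LYP-D3(BJ)/def2-SVP in the gas phase. Treating the low modes differently gives a barrier that comes to 27.4 kcal/mol in free energy (low modes after Grimme, 1 atm) above the separated molecules at ωB97M-V/def2-TZVP//B3LYP-D3(BJ)/def2-SVP in the gas phase. At the other standard state the harmonic treatment gives a barrier that comes to 25.1 kcal/mol in free energy (harmonic, 1 M) above the separated molecules at ωB97M-V/def2-TZVP//B3LYP-D3(BJ)/def2-SVP in the gas phase. The low-mode treatment at that same standard state gives a barrier that comes to 25.6 kcal/mol in free energy (low modes after Grimme, 1 M) above the separated molecules at ωB97M-V/def2-TZVP//B3LYP-D3(BJ)/def2-SVP in the gas phase.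

So far every count has started from the separated molecules. A second start for the count gives a barrier that comes to 20.8 kcal/mol in electronic energy above the complex of the two partners at ωB97M-V/def2-TZVP//B3LYP-D3(BJ)/def2-SVP in the gas phase. In free energy the same start gives a barrier that comes to 23.7 kcal/mol in free energy (harmonic, 1 atm) above the complex of the two partners at ωB97M-V/def2-TZVP//B3LYP-D3(BJ)/def2-SVP in the gas phase. Counted from the complex of the two partners the barrier in electronic energy at B3LYP-D3(BJ)/def2-SVP in the gas phase is 12.0 kcal/mol higher than counted from the separated molecules. One caution: in a basis of this size each partner borrows the other's basis functions once the two are close, which lowers the complex and the transition state by a few kcal/mol against the separated molecules (basis-set superposition).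

That leaves the far end of the path. The geometry calculation itself has a reaction energy of -14.3 kcal/mol in electronic energy between the minima at the two ends of the path at B3LYP-D3(BJ)/def2-SVP in the gas phase. The path closes with a reaction energy of -20.6 kcal/mol in electronic energy between the minima at the two ends of the path at ωB97M-V/def2-TZVP//B3LYP-D3(BJ)/def2-SVP in the gas phase. The step also has a reaction energy of -30.9 kcal/mol in electronic energy between the separate, relaxed molecules of the two sides at ωB97M-V/def2-TZVP//B3LYP-D3(BJ)/def2-SVP in the gas phase. The blind forecast of -30.0 kcal/mol for the reaction energy in electronic energy between the separate, relaxed molecules of the two sides at ωB97M-V/def2-TZVP//B3LYP-D3(BJ)/def2-SVP in the gas phase turned out 0.9 kcal/mol too high, which counts as a hit.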